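`C[CH:2]=[CH2:5].N[CH2:8][CH2:9]O`

Notes on this one, structures first. On one side is propene: C2 carries the methyl group, and C5 is the methylene end of the double bond. On the other is ethanolamine: C8 carries the amino group, C9 carries the hydroxyl group, and the two carbons are joined to each other. Each of them holds two hydrogens, and one of each pair moves, here called H8 on C8 and H9 on C9. Neither molecule has a formal charge. The step as drawn: `C[CH:2]=[CH2:5].N[CH2:8][CH2:9]O>>C[CH2:2][CH3:5].N/[CH:8]=[CH:9]/O`. Steps of two public data sets, computed anew, with the same pattern of forming, breaking and order-changing bonds between the same elements make up its class.

What has to change? The heavy atoms of the two molecules never become bonded to each other; the two molecules exchange hydrogens and nothing else. On the amino alcohol, H8-C8 and H9-C9 break. On propene, C2-H8 and C5-H9 form. The pairing is worth writing down: the hydrogen from the carbon with the amino group goes to the carbon with the methyl group, and the hydrogen from the carbon with the hydroxyl group goes to the methylene end. C2-C5 drops to a single bond, and C9-C8 rises to a double bond. The bonds from C8 to nitrogen and from C9 to oxygen stay as drawn, and so do the hydrogens on those two heteroatoms. At the saddle point the reacting atoms form a ring of six atoms; going round, these are C2, C5, H9, C9, C8 and H8. What is new at the end: propane on one side, and on the other an alkene with the amino group on C8 and the hydroxyl group on C9, drawn trans across the new double bond.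

The geometries come from B3LYP-D3(BJ)/def2-SVP; the barriers, electronic energies in the gas phase, count from the separated molecules. 50.9 kcal/mol at B3LYP/def2-SVP, 45.3 kcal/mol at B3LYP-D3(BJ)/def2-SVP: this step's barrier moves by -5.6 kcal/mol between the two. Of its class 71 steps are computed alike: for them that move has a median of -5.7 kcal/mol, and eight of ten lie between -6.9 kcal/mol and -4.7 kcal/mol: this step lies inside that span. The barrier at B3LYP/def2-SVP with the class's median added came within 1.2 kcal/mol of the barrier at B3LYP-D3(BJ)/def2-SVP in eight of ten or more of these steps: allow for as much on a next step of the class. On this step itself 50.9 kcal/mol with the median added gives 45.2 kcal/mol, 0.1 kcal/mol from the 45.3 kcal/mol at B3LYP-D3(BJ)/def2-SVP: within that allowance; taken as it is, the barrier at B3LYP/def2-SVP misses that at B3LYP-D3(BJ)/def2-SVP by 5.6 kcal/mol; this step is one of the 71 steps counted.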